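In `C[N:3]([CH:6]=[O:7])[SiH:2](C)C` a dimethylsilyl group sits on the nitrogen N3, which also bears a methyl group, and the carbonyl carbon C6 carries a hydrogen. In `C[N:3]([C:6](=[O:7])c1cccc([N+](=O)[O-])c1)[SiH:2](C)C` everything on nitrogen and silicon is drawn alike, and C6 carries a 3-nitrophenyl ring with the nitro group meta to the ring carbon bonded to C6. The reaction as drawn for the hydrogen member is `C[N:3]([CH:6]=[O:7])[SiH:2](C)C>>C/[N:3]=[CH:6]/[O:7][SiH:2](C)C`, and the 3-nitrophenyl member makes the same move. Si2-O7 forms and Si2-N3 breaks. N3-C6 rises to a double bond and C6-O7 drops to a single bond. The one change therefore stands on C6, the atom between N3 and O7, and C6 is bonded to silicon on neither side of the reaction.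

The forecaster pictured a cation-like silicon bridging N3 and O7 and a negative charge spread over the N3-C6-O7 unit. It reasoned that anything stabilising this charge should bring the barrier down. The forecaster thought the nitro group would make the ring strongly electron-withdrawing. It reasoned that the ring on C6 would disperse the charge. The hydrogen member would offer no such stabilisation. The forecaster expected the 3-nitrophenyl member to have the lower barrier. It reasoned that the gap would be limited by the one carbon the effect must act through and by the meta position of the nitro group.

The level is ωB97M-V/def2-TZVP//B3LYP-D3(BJ)/def2-SVP in the gas phase and the energies are given in electronic energy, unless something else is named; a barrier is counted from the reactant at its lowest located minimum. On the direction of the effect, the blind forecast that the 3-nitrophenyl member would have the lower barrier holds: the barrier in electronic energy above the reactant at its lowest located minimum at ωB97M-V/def2-TZVP//B3LYP-D3(BJ)/def2-SVP in the gas phase for the 3-nitrophenyl member, 13.4 kcal/mol, is lower than that for the hydrogen member, 17.6 kcal/mol. As for its size, the blind forecast of 2.0 kcal/mol for the gap by which the 3-nitrophenyl member would lie below the other, both barriers taken in electronic energy above the reactant at its lowest located minimum at ωB97M-V/def2-TZVP//B3LYP-D3(BJ)/def2-SVP in the gas phase, came out 2.2 kcal/mol too small. In the calculation, the barrier in electronic energy above the reactant at its lowest located minimum at ωB97M-V/def2-TZVP//B3LYP-D3(BJ)/def2-SVP in the gas phase of the 3-nitrophenyl member lies 4.2 kcal/mol below that of the hydrogen member.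

The transition states come next, with the two bonds at silicon. By bond order is meant the Wiberg bond order in the IAO basis, at B3LYP-D3(BJ)/def2-SVP. With Si2-O7 and Si2-N3 in view, the two members are about the same in the mean share of their change in bond order that the two forming and breaking bonds have made, the share of its change in bond order that Si2-O7 has made, the share of its change in bond order that Si2-N3 has made and the synchronicity, all at the transition state. On the place of the saddle point along the path, the transition state is central in both members. The step ends at `C/N=C/O[SiH](C)C` and `C/N=C(/O[SiH](C)C)c1cccc([N+](=O)[O-])c1`, and for these two ends the reaction energy in electronic energy between the separate, relaxed molecules of the two sides at ωB97M-V/def2-TZVP//B3LYP-D3(BJ)/def2-SVP in the gas phase for the hydrogen member, 2.5 kcal/mol, and that for the 3-nitrophenyl member, 2.0 kcal/mol, are about the same. For the method that supplied the geometries, the barrier in electronic energy above the reactant at its lowest located minimum at B3LYP-D3(BJ)/def2-SVP in the gas phase for the hydrogen member, 20.0 kcal/mol, is higher than that for the 3-nitrophenyl member, 14.9 kcal/mol.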